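`Br[C:1]([CH:2]=[CH2:6])=[CH2:7].COC[CH:5]=[O:4]>>COC[C@H:5]1[CH2:6][CH:2]=[C:1](Br)[CH2:7][O:4]1`

`Br[C:1]([CH:2]=[CH2:6])=[CH2:7].C1CC1[CH:5]=[O:4]>>Br[C:1]1=[CH:2][CH2:6][C@H:5](C2CC2)[O:4][CH2:7]1`

The two reactions shown share their class: either one, taken from left to right as drawn, is a hetero-Diels-Alder reaction of a diene with a heterodienophile.

The methoxymethyl member and the cyclopropyl member share their diene, `Br[C:1]([CH:2]=[CH2:6])=[CH2:7]`, which carries bromine on C1 and has C6 and C7 as its two terminal methylene carbons. On the left-hand side of each reaction this diene stands beside an aldehyde, `COC[CH:5]=[O:4]` in the methoxymethyl member and `[O:4]=[CH:5]C1CC1` in the cyclopropyl member; C5 is its carbonyl carbon and O4 its carbonyl oxygen. On the right-hand side of each reaction stands a single molecule, `COC[C@H:5]1[CH2:6][CH:2]=[C:1](Br)[CH2:7][O:4]1` in the methoxymethyl member and `Br[C:1]1=[CH:2][CH2:6][C@H:5](C2CC2)[O:4][CH2:7]1` in the cyclopropyl member, with a six-membered ring made up of O4, C5, C6, C2, C1 and C7. In both reactions, two bonds form that the left-hand side lacks: C6-C5 and C7-O4. C5-O4 drops to a single bond, C1-C7 drops to a single bond and C6-C2 drops to a single bond, while C2-C1 rises to a double bond. The one group that is changed is the substituent on C5: methoxymethyl in the methoxymethyl member, cyclopropyl in the cyclopropyl member. On each side it sits directly on an atom whose bonds change: on the carbonyl carbon of the aldehyde on the left, and on the ring carbon bonded to O4 and C6 on the right.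

Reaction energies are ranked with their signs, the more negative being the lower, and not ranked at 1.0 kcal/mol or less apart; either member's reaction energy is a difference between the separate, relaxed molecules of the two sides: right-hand side less left-hand side; reactants and products keep the structures optimised at B3LYP-D3(BJ)/def2-SVP, where their harmonic frequencies are computed as well; the reaction energies compared come from the single level B3LYP-D3(BJ)/def2-SVP, for the gas phase; in the zero-point-corrected energy each molecule's electronic energy is raised by the zero-point energy of its harmonic vibrations.

In electronic energy the methoxymethyl member shows a reaction energy of -30.3 kcal/mol, the cyclopropyl member one of -24.2 kcal/mol: a difference of 6.1 kcal/mol, and the methoxymethyl member lies lower.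

In the zero-point-corrected energy the reaction energy of the methoxymethyl member is -24.9 kcal/mol and that of the cyclopropyl member -19.1 kcal/mol; the two differ by 5.8 kcal/mol, with the methoxymethyl member the lower.

On paper, the cyclopropyl member's reaction forwards and the methoxymethyl member's backwards add up to an exchange, whose energy is the cyclopropyl member's reaction energy less the methoxymethyl member's.

On going from electronic energy to the zero-point-corrected energy the reaction energy of the methoxymethyl member shifts by +5.4 kcal/mol, the one of the cyclopropyl member by +5.1 kcal/mol; that takes the difference from +6.1 kcal/mol to +5.8 kcal/mol: a change of 0.3 kcal/mol.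

In this class, where 479 pairs of 470 reactions are counted, signs aside, the median is 5.2 kcal/mol for a reaction energy's shift and 0.2 kcal/mol for a difference's change, and 0.4 kcal/mol bounds the change in eight pairs out of ten; a lower member can be named in electronic energy in 337 pairs: in the zero-point-corrected energy the same member is lower in 329, the other in none, and the call is too close in 8; this pair is part of that count.

If a further pair from the class is to be judged, the difference in electronic energy is kept as the estimate in the zero-point-corrected energy, with 0.4 kcal/mol either way covering eight cases out of ten; of the 337 ranked pairs the ranking survives in 329; the 0.2 kcal/mol of a difference compares with 5.2 kcal/mol for a reaction energy on its own: at least double; the accuracy of the harmonic treatment is not what these counts test.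

Carried over unchanged, this pair's difference would be off by 0.3 kcal/mol, within the 0.4 kcal/mol allowed; the methoxymethyl member stays the lower member, in electronic energy and in the zero-point-corrected energy.

How often such an estimate holds was counted on some computed cases of the class; for further cases it may hold less often.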